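Take the ring of atoms in which the bonds change, and take it from the drawing: `COc1ccc([C:1]#[N+:4][O-:8])cc1.[CH:7]#[CH:2]>>COc1ccc(-[c:1]2[n:4][o:8][cH:2][cH:7]2)cc1`. At the transition state five atoms make up that ring: C1, N4 and O8 from `COc1ccc([C:1]#[N+:4][O-:8])cc1`, C2 and C7 from `[CH:7]#[CH:2]`. C1 carries the benzene ring with the methoxy group, and that group stays on C1 through the step. Two bonds form, C1-C7 and O8-C2, and each of them closes the ring drawn in `COc1ccc(-c2ccon2)cc1`. As drawn, from left to right, this step is a 1,3-dipolar cycloaddition of a nitrile oxide to an alkyne.

A sceptic now asks what the phrase "the barrier" means here. The path has one saddle point, yet its height is a difference, and a difference needs two ends and a method. How high does the saddle point lie? Counted from which starting point? Does the figure stay where it is when the same structures are evaluated with another functional?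

The terms come first: here the level is ωB97M-V/def2-TZVP//B3LYP-D3(BJ)/def2-SVP in the gas phase, energies are told in electronic energy and a barrier is measured from the separated molecules, save where something else is named. With those terms the calculation finds a 14.4 kcal/mol barrier in electronic energy above the separated molecules at ωB97M-V/def2-TZVP//B3LYP-D3(BJ)/def2-SVP in the gas phase. That figure takes the two molecules, far apart from each other, as its zero. Is that the only end of the path worth asking about? The path itself begins at a minimum in which the two partners lie side by side, and this complex is a starting point of its own. Counted from there, the same saddle point carries an 18.7 kcal/mol barrier in electronic energy above the complex of the two partners at ωB97M-V/def2-TZVP//B3LYP-D3(BJ)/def2-SVP in the gas phase.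

How far apart do the two zeros lie at the method that produced the structures? Counted from the complex of the two partners the barrier in electronic energy at B3LYP-D3(BJ)/def2-SVP in the gas phase is 5.7 kcal/mol higher than counted from the separated molecules. Keep basis-set superposition in mind: with a double-zeta basis, partners that sit close use each other's basis functions, so the complex and the saddle point both come out a few kcal/mol too low relative to the separated molecules.

The zero is one question. The method is the other. Take the structures as they stand and change only the way their energies are evaluated: what becomes of the figure? The barrier in electronic energy above the separated molecules in the gas phase, always with the saddle point and the minima on both sides as optimised at B3LYP-D3(BJ)/def2-SVP, comes to 10.4 kcal/mol at B3LYP-D3(BJ)/def2-SVP, 15.9 kcal/mol at M06-2X/6-311+G(d,p), 15.3 kcal/mol at ωB97X-D/6-311+G(d,p), 16.2 kcal/mol at ωB97X-D/def2-TZVP and 14.4 kcal/mol at ωB97M-V/def2-TZVP.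

How large is each shift against the method that produced the geometries? From B3LYP-D3(BJ)/def2-SVP to M06-2X/6-311+G(d,p)//B3LYP-D3(BJ)/def2-SVP the barrier, counted from the separated molecules, rises by 5.5 kcal/mol; both barriers are in electronic energy in the gas phase. Next in line, from B3LYP-D3(BJ)/def2-SVP to ωB97X-D/6-311+G(d,p)//B3LYP-D3(BJ)/def2-SVP the barrier, counted from the separated molecules, rises by 4.9 kcal/mol; both barriers are in electronic energy in the gas phase. Then comes the third comparison: from B3LYP-D3(BJ)/def2-SVP to ωB97X-D/def2-TZVP//B3LYP-D3(BJ)/def2-SVP the barrier, counted from the separated molecules, rises by 5.8 kcal/mol; both barriers are in electronic energy in the gas phase.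

Where does the step lead? The path ends at the minimum of the closed ring, `COc1ccc(-c2ccon2)cc1`. The step carries a reaction energy that comes to -80.4 kcal/mol in electronic energy between the minima at the two ends of the path at ωB97M-V/def2-TZVP//B3LYP-D3(BJ)/def2-SVP in the gas phase. The same minima give a reaction energy that comes to -76.2 kcal/mol in electronic energy between the minima at the two ends of the path at B3LYP-D3(BJ)/def2-SVP in the gas phase.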